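At first sight the forecaster reasoned that an aldehyde would be a reluctant partner here. The step as drawn runs `Br[C:2]([CH:3]=[CH2:9])=[CH2:1].c1cc(C[CH:8]=[O:6])ccn1>>Br[C:2]1=[CH:3][CH2:9][C@H:8](Cc2ccncc2)[O:6][CH2:1]1`. As drawn, from left to right, this step is a hetero-Diels-Alder reaction of a diene with a heterodienophile. Partner A is `[CH2:9]=[CH:3][C:2](=[CH2:1])Br`, which bears C1, C2, C3 and C9, and partner B is `[O:6]=[CH:8]Cc1ccncc1`, which bears O6 and C8.

What do the structures themselves say? C2 of partner A carries the bromine. C1 and C9 are the two methylene ends of partner A, with C3 standing between C2 and C9. Partner B holds its aldehyde group at C8, and a methylene group links C8 to the pyridine ring. Two bonds form, C9-C8 and C1-O6, and they close a ring of six atoms that holds C1, C2, C3, C9, C8 and O6. C8-O6 drops to a single bond, C2-C1 drops to a single bond and C9-C3 drops to a single bond, while C3-C2 rises to a double bond. The bromine stays on C2.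

How hard should the climb be? The forecaster reasoned that the carbonyl would be poorly activated because no conjugating acceptor would help it. It reasoned that the pyridine arm would exert only a mild inductive pull through its saturated carbon. The forecaster concluded that so plain an aldehyde should face a demanding barrier with no Lewis acid to assist.

Where should the tighter contact lie? The forecaster reasoned that the bromine on C2 would polarise the diene slightly. It expected C9 to be the more nucleophilic end toward the electrophilic carbon C8, since C9 would lie remote from the bromine, but this premise is probably mistaken, as donation from a bromine lone pair tends to make C1 the more nucleophilic end. The forecaster reasoned that C9-C8 would be the shorter forming contact and that C1-O6 would stay clearly longer. Oxygen should engage the terminal methylene in a softer way.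

What should the transition state look like as a whole? Both forming bonds should still be long there. The diene should be only partly flattened toward its ring geometry, and the carbonyl should have lost much of its double-bond character. The forecaster concluded that the transition state would be central.

How high is the climb? What follows is electronic energy at ωB97M-V/def2-TZVP on geometries from B3LYP-D3(BJ)/def2-SVP in the gas phase, with each barrier counted from the separated molecules, wherever nothing else is named. Level after level on the same structures (the saddle point and the minima on both sides, from B3LYP-D3(BJ)/def2-SVP), the barrier in electronic energy above the separated molecules in the gas phase reads 19.4 kcal/mol at B3LYP-D3(BJ)/def2-SVP, 17.7 kcal/mol at B3LYP-D3(BJ)/6-31G(d), 21.3 kcal/mol at M06-2X/6-31G(d), 17.7 kcal/mol at PBE0-D3(BJ)/def2-SVP and 25.4 kcal/mol at ωB97M-V/def2-TZVP. The blind forecast of 27.0 kcal/mol for the barrier in electronic energy above the separated molecules at ωB97M-V/def2-TZVP//B3LYP-D3(BJ)/def2-SVP in the gas phase lies 1.6 kcal/mol over the calculated value and counts as a hit.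

Where does the step end? From one side to the other, the calculation arrives at a reaction energy that comes to -30.0 kcal/mol between the separate, relaxed molecules of the two sides, in electronic energy at ωB97M-V/def2-TZVP//B3LYP-D3(BJ)/def2-SVP in the gas phase.

What does the saddle point cost each partner? The electronic distortion energy of partner A at B3LYP-D3(BJ)/def2-SVP in the gas phase, 26.4 kcal/mol, is larger than that of partner B, 14.3 kcal/mol. Set beside these costs stands an electronic interaction energy of -21.2 kcal/mol between the two distorted partners at the transition state at B3LYP-D3(BJ)/def2-SVP in the gas phase.

And the frontier orbitals? Partner A offers the HOMO of partner A at -6.8 eV at B3LYP-D3(BJ)/def2-SVP and the LUMO of partner A at -1.3 eV at B3LYP-D3(BJ)/def2-SVP. Partner B offers the HOMO of partner B at -6.9 eV at B3LYP-D3(BJ)/def2-SVP and the LUMO of partner B at -1.1 eV at B3LYP-D3(BJ)/def2-SVP. The gap from the HOMO of partner A to the LUMO of partner B at B3LYP-D3(BJ)/def2-SVP, 5.7 eV, and the gap from the HOMO of partner B to the LUMO of partner A at B3LYP-D3(BJ)/def2-SVP, 5.6 eV, are about the same.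

Now the geometry of the saddle point. At the transition state the reacting atoms form a ring of six atoms, on the exo path. Along the path the bonds change in one stage. The optimised structure has C9-C8 at 2.06 Å at the transition state. The forecast of 2.05 Å for C9-C8 is 0.01 Å shorter than the calculated value and counts as a hit. The new carbon-oxygen bond appears with C1-O6 at 2.02 Å. The forecast of 2.30 Å for C1-O6 is 0.28 Å longer than the calculated value.

The charges are IAO charges and the bond orders are of Wiberg's kind, in the IAO basis, at B3LYP-D3(BJ)/def2-SVP. How far have the bonds come? C9-C8 has covered 46% of the way to its product bond order at the transition state, and C1-O6 has covered 37% of the way to its product bond order. On average the two forming bonds stand at 42% of their change in bond order. The carbonyl shows a bond order of 1.45 for C8-O6, and the chain of partner A has a bond order of 1.40 for C3-C2 beside a bond order of 1.43 for C9-C3. The blind forecast that the transition state would be central holds: this is a central transition state.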